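`CC(=O)[N-:1]/[N+:7](C)=[N:3]/C.Br[C:5]#[CH:4]>>CC(=O)[N:1]1[N:7](C)[N:3](C)[CH:4]=[C:5]1Br`

`C/[N:3]=[N+:7](\C)[N-:1]C(=O)C(F)(F)F.Br[C:5]#[CH:4]>>C[N:3]1[N:7](C)[N:1](C(=O)C(F)(F)F)[C:5](Br)=[CH:4]1`

Read from left to right, both reactions drawn here are of one class: each is a 1,3-dipolar cycloaddition of an azimine to an alkyne.

The single change between the two structures lies in the group on N1: the acetyl member carries an acetyl group there, and the trifluoroacetyl member a trifluoroacetyl group, with three fluorine atoms where the acetyl group has three hydrogen atoms. Each member starts from two molecules. One is an azimine, a chain of the three nitrogen atoms N1, N7 and N3. N7 bears a methyl group and the formal positive charge; N3 bears a methyl group and is double-bonded to N7; N1 bears the formal negative charge and the acyl group. The other molecule, the same in both members, is bromoethyne, with bromine on C5 and hydrogen on C4. In both reactions two bonds form, N3-C4 and N1-C5, and no bond is drawn as breaking. N3-N7 drops to a single bond, and C4-C5, triple in the alkyne, drops to a double bond. The changed group sits directly on N1, an atom that gains a bond. Each product is a neutral ring of five atoms, N1, N7, N3, C4 and C5, with a double bond between C4 and C5, methyl groups on N7 and N3, the acyl group on N1 and bromine on C5.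

For either member a barrier is the height above the separated molecules; the energies at both levels rest on the geometries optimised at B3LYP-D3(BJ)/def2-SVP; every barrier below is an electronic energy in the gas phase; two barriers that lie 1.0 kcal/mol or less apart count as too close to call.

At B3LYP-D3(BJ)/def2-SVP the barrier is 6.6 kcal/mol for the acetyl member and 7.8 kcal/mol for the trifluoroacetyl member, a gap of 1.2 kcal/mol with the acetyl member as the lower.

The barriers at ωB97M-V/def2-TZVP are 12.2 kcal/mol for the acetyl member and 13.6 kcal/mol for the trifluoroacetyl member, a gap of 1.4 kcal/mol with the acetyl member as the lower.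

From B3LYP-D3(BJ)/def2-SVP to ωB97M-V/def2-TZVP the acetyl member's barrier moves by +5.6 kcal/mol and the trifluoroacetyl member's by +5.8 kcal/mol; with its sign, as the trifluoroacetyl member's barrier less the acetyl member's, the gap reads +1.2 kcal/mol and then +1.4 kcal/mol: a move of 0.2 kcal/mol.

Over 354 counted pairs, made of 297 reactions of this class, the same change of level moves a barrier by 6.0 kcal/mol in the median and a pair's gap by 0.5 kcal/mol, sizes without sign; eight of ten gaps move by 1.6 kcal/mol or less; where the gap is called at B3LYP-D3(BJ)/def2-SVP, in 213 pairs, the order holds at ωB97M-V/def2-TZVP in 187, turns in 1 and is too close to call in 25; this pair is among those counted.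

When a further pair of the class is taken up, the gap at B3LYP-D3(BJ)/def2-SVP stands for the gap at ωB97M-V/def2-TZVP, give or take 1.6 kcal/mol in eight cases of ten; a single barrier is another matter: its median move, 6.0 kcal/mol, is at least twice the gap's, 0.5 kcal/mol; the 1.6 kcal/mol comes from the spread of the gaps' moves and says nothing of the error of either level.

With 0.2 kcal/mol, the move of this pair's gap lies within the allowance of 1.6 kcal/mol; the order of the two holds, with the acetyl member the lower at B3LYP-D3(BJ)/def2-SVP as at ωB97M-V/def2-TZVP.

How often such an estimate holds was counted on some computed cases of the class; for further cases it may hold less often.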